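`C/[N:6]=[CH:3]/[C:5](F)=[CH:7]\[O:1][C:2](C)=O>>C[N:6](/[CH:3]=[C:5](/F)[CH:7]=[O:1])[C:2](C)=O`

`C/[N:6]=[CH:3]/[C:5]([N+](=O)[O-])=[CH:7]\[O:1][C:2](C)=O>>C[N:6](/[CH:3]=[C:5](/[N+](=O)[O-])[CH:7]=[O:1])[C:2](C)=O`

The pair shown is made of two reactions of a single class: each time, from left to right as drawn, a 1,5-shift of an acyl group from oxygen to nitrogen.

The single change between the two structures is the group on C5: a fluorine atom in the fluoro member, a nitro group in the nitro member. On the left-hand side of each reaction stands an open chain running from O1 through C7, C5 and C3 to N6. There O1 bears the acetyl group through its carbonyl carbon C2, C5 is double-bonded to C7, and the imine nitrogen N6, which bears a methyl group, is double-bonded to C3. On the right-hand side stand an aldehyde at C7, with O1 as its carbonyl oxygen, and an amide at N6, with C2 as its carbonyl carbon. In both members N6-C2 forms and O1-C2 breaks. N6-C3 drops to a single bond, C5-C7 drops to a single bond, C3-C5 rises to a double bond and C7-O1 rises to a double bond. The group that differs is bonded to C5 on both sides of each reaction. C5 is an atom of C3-C5 and of C5-C7, and it stands next to C3 and C7. It lies two bonds from N6, two bonds from O1 and three bonds from C2.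

Lower means further towards the negative; at 1.0 kcal/mol or less apart, two reaction energies are too close to call; neither kind of energy has structures of its own: structures and harmonic frequencies are those of B3LYP-D3(BJ)/def2-SVP; only the kind of energy changes; level and medium stay B3LYP-D3(BJ)/def2-SVP and the gas phase; both reaction energies are defined alike: the difference between the reactant and the product, each at its lowest located minimum, with the left-hand side subtracted; in the free energies the temperature is 298.15 K and each molecule is an ideal gas at 1 atm. In electronic energy, -9.4 kcal/mol is computed as the reaction energy of the fluoro member, -14.1 kcal/mol as that of the nitro member; the two differ by 4.7 kcal/mol, with the nitro member the lower. The fluoro member's reaction energy in free energy amounts to -7.9 kcal/mol, the nitro member's to -13.1 kcal/mol; the nitro member's reaction energy is the lower of the two, by 5.2 kcal/mol. The nitro member's reaction energy less the fluoro member's equals the energy of an exchange on paper, in which the nitro member's reaction runs forwards and the fluoro member's backwards. Between electronic energy and free energy the shifts in reaction energy are +1.5 kcal/mol for the fluoro member, +1.0 kcal/mol for the nitro member: the difference goes from -4.7 kcal/mol to -5.2 kcal/mol, a change of 0.5 kcal/mol. In this class, where 169 pairs of 148 reactions are counted, by size, reaction energies shift by 1.5 kcal/mol in the median and differences change by 0.6 kcal/mol; eight in ten differences change by no more than 1.1 kcal/mol; 108 pairs can be ranked in electronic energy, and in free energy the ranking is unchanged in 98, reversed in none and lost, as too close, in 10; the pairs counted for the class include this pair. Given a further pair from this class, the difference in electronic energy is kept as the estimate in free energy, with 1.1 kcal/mol either way covering eight cases out of ten; in 98 of the 108 ranked pairs the lower member stays the same; single reaction energies are shifted at least twice as much, 1.5 kcal/mol against 0.6 kcal/mol in the median; the 1.1 kcal/mol reflects how the differences scatter, not how accurate the harmonic treatment is. For this pair the rule is off by 0.5 kcal/mol, a miss within the 1.1 kcal/mol that covers eight pairs in ten; in electronic energy as in free energy, the lower reaction energy belongs to the nitro member.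

How often such an estimate holds was counted on some computed cases of the class; for further cases it may hold less often.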